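The reactant `C[C@@H:7]1[CH2:8][C@H:4](C)[CH2:2]1` is a four-membered carbon ring in which two methine carbons, C4 and C7, alternate with two methylene carbons, C2 and C8. Each methine carries one methyl group, and the methylenes carry only hydrogen. The products are two molecules of `C=CC`. To reach them, C4-C2 breaks and C8-C7 breaks, while C4-C8 rises to a double bond and C7-C2 rises to a double bond. No new bond forms between atoms that were unbonded in the ring, and the four reacting atoms are the ring itself.

The forecaster reasoned that a four-centre cleavage of this kind could not be symmetric. It expected one ring bond to be stretched beyond any meaningful bonding, with radical character on the carbons it releases, while the other should be only moderately elongated. The forecaster judged the two breaking bonds to be chemically equivalent, so that a slight asymmetry of the geometry would decide between them, and it guessed that C4-C2 would be the one further along. For the barrier, the forecaster argued that the cost of two carbon-carbon single bonds would be offset only in part by the two new pi bonds. It thought that the methyl groups would stabilise the radical character on the methines, so that the barrier should lie somewhat below that of the unsubstituted ring.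

Bond orders (Wiberg, IAO basis) and IAO charges are ours, at B3LYP-D3(BJ)/def2-SVP on the geometries of the data set of Grambow, Pattanaik and Green, as is any energy named at that level. The saddle point and the energies at B97-D3/def2-mSVP are that set's own: enthalpies in the gas phase, each side as the set optimised it, the molecules of a side together as one complex. The set checked that the motion of the imaginary mode fits the bonds that change, and it reports no path followed down from the saddle point.

The ring bonds of the reactant are the reference, with C4-C2 measuring 1.56 Å in the reactant and C8-C7 measuring 1.56 Å. The saddle point shows C4-C2 at 2.08 Å and C8-C7 at 2.11 Å at the transition state. On the length of C4-C2: the forecast of 2.30 Å for C4-C2 was 0.22 Å too long. On the length of C8-C7: the forecast of 2.05 Å for C8-C7 was 0.06 Å too short, which counts as a hit. How much bonding remains across the two gaps? The bond order of C4-C2 at the transition state, 0.35, and that of C8-C7, 0.34, are about the same. On how far each has come: C4-C2 has made 65% of its change in bond order at the transition state, and C8-C7 has made 66% of its change in bond order. On the two breaking bonds compared: the blind forecast that C4-C2 would be further along than C8-C7 at the transition state does not hold: at the transition state, C8-C7 and C4-C2 are about equally far along. The two retained bonds show a bond order of 1.12 for C4-C8 at the transition state and a bond order of 1.13 for C7-C2. On the position of this geometry between the two sides: the saddle point is late.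

How high is the climb? The calculation gives an 83.5 kcal/mol barrier above the reactant. On the barrier: the blind forecast of 63.0 kcal/mol for the barrier was 20.5 kcal/mol too low. For the two sides compared, the calculation gives a reaction energy that comes to 15.0 kcal/mol. For the back reaction it gives a reverse barrier of 68.5 kcal/mol above the products' complex.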